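Let us get the whole step on the board: `CCOC(=O)[C:4]1([S@@:9](C)=[O:7])CC[CH2:2]1>>CCOC(=O)[C:4]1=[CH:2]CC1.C[S:9][OH:7]`. The ring of the reactant has four carbon atoms. On the left, C4 is a ring carbon with no hydrogen, and it bears two groups: the ester group and a sulfoxide group, whose sulfur S9 carries a methyl group and the oxygen O7. Right next to C4 in the ring stands C2, a methylene carbon, and one of its two hydrogens is named H2. The other two ring carbons carry no labels. On the right we find the same ring, with the ester group still on C4, and a small second molecule, `C[S:9][OH:7]`, in which S9 keeps its methyl group and O7 now holds the former H2. As drawn, from left to right, this step is a sulfoxide syn elimination.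

Now we count what must change. H2-C2 breaks, H2-O7 forms and C4-S9 breaks: two bonds break and one forms. C2-C4 rises to a double bond, and S9-O7 drops to a single bond. C2 has lost H2 and keeps one hydrogen, and C4 has lost S9, so these two carbons are the ends of the new double bond. H2 has to get from C2 to O7. O7 is tied to S9, S9 to C4 and C4 to C2, so these atoms form a chain with C2 at one end and O7 at the other.

We walk along the path with that chain in view. The path has a single stage. Unless something else is named, barriers are counted from the minimum at the reactant end of the path and given in electronic energy, in the gas phase, at B3LYP-D3(BJ)/def2-SVP. The bond orders are of Wiberg's kind, in the IAO basis and the charges are IAO charges. Let us look at H2-O7, H2-C2 and C4-S9: at 23% of the stretch of the path in which the bonds change, the electronic energy at B3LYP-D3(BJ)/def2-SVP in the gas phase is 12.0 kcal/mol above the minimum at the reactant end of the path, with H2-O7 at 1.89 Å (bond order 0.07), H2-C2 at 1.11 Å (0.87), C4-S9 at 2.22 Å (0.61).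

Where does the transition state lie? The transition state is reached at 61% of the stretch of the path in which the bonds change. How high is it? The calculation gives a barrier of 25.0 kcal/mol at B3LYP-D3(BJ)/def2-SVP in the gas phase, in electronic energy, above the minimum at the reactant end of the path. Beside that figure we set a barrier of 39.0 kcal/mol at ωB97M-V/def2-TZVP//B3LYP-D3(BJ)/def2-SVP in the gas phase, in electronic energy, above the minimum at the reactant end of the path. How far have H2-O7, H2-C2 and C4-S9 moved at that saddle point? The three forming and breaking bonds have made 54% of their change in bond order at the transition state, on average: by that measure (under 40% early, over 60% late) it is central; where it lies on the way, in per cent of the stretch, is another measure.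

Now we look at H2-C2, C4-S9 and H2-O7 once more: at 99% of the stretch of the path in which the bonds change, the electronic energy at B3LYP-D3(BJ)/def2-SVP in the gas phase is 11.7 kcal/mol above the minimum at the reactant end of the path, with H2-O7 at 0.99 Å (bond order 0.79), H2-C2 at 1.87 Å (0.07), C4-S9 at 2.86 Å (0.06). At 99% of that stretch the path is not yet at its end: the energy there lies 7.4 kcal/mol above the minimum at the product end of the path. For the whole step the calculation finds a 4.3 kcal/mol reaction energy at B3LYP-D3(BJ)/def2-SVP in the gas phase, in electronic energy, between the minima at the two ends of the path. The def2-SVP basis is too small for the bonds of oxidised sulfur. With the geometries unchanged, a better level, ωB97M-V/def2-TZVP, gives this step a reaction energy of +15.3 kcal/mol.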